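`Br/[CH:8]=[CH:7]/[CH:4]=[CH2:6].N#C/[CH:9]=[CH:5]\C#N>>N#C[C@H:9]1[CH2:6][CH:4]=[CH:7][C@@H:8](Br)[C@H:5]1C#N`

`C/[CH:8]=[CH:7]/[CH:4]=[CH2:6].N#C/[CH:9]=[CH:5]\C#N>>C[C@@H:8]1[CH:7]=[CH:4][CH2:6][C@H:9](C#N)[C@@H:5]1C#N`

One class holds both reactions shown: taken from left to right as drawn, either one is a Diels-Alder reaction.

Notes to self on this pair. Same in both reactions: the left-hand side holds an alkene with its C9-C5 double bond and one cyano group on each of those two carbons. Beside it stands a four-carbon chain with two double bonds, C8-C7 and C4-C6, joined through the single bond C7-C4; C6 is a methylene end. In the bromo member the other chain end, C8, carries a bromine atom, and in the methyl member it carries a methyl group. That group is the one change from member to member.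

Two molecules on the left, one on the right, in both members. The right-hand side is a six-membered ring of C9, C6, C4, C7, C8 and C5. C6-C9 forms and C8-C5 forms, and these two new bonds close the ring. C6-C4 drops to a single bond, C7-C8 drops to a single bond, and C9-C5 drops to a single bond, so those three double bonds are gone. C4-C7 rises to a double bond.

The changed group sits directly on an atom whose bonds change. On the left-hand side its carbon, C8, is double-bonded to C7. On the right-hand side C8 is a ring carbon that keeps the group and is one end of the new bond C8-C5.

Structures are not part of the comparison: reactants and products are those optimised at B3LYP-D3(BJ)/def2-SVP for both levels; a difference of 1.0 kcal/mol or less is too close to call; above that, the lower reaction energy is the more negative or less positive one; gas phase and electronic energy are common to the four reaction energies; for both members the reaction energy is taken between the separate, relaxed molecules of the two sides, right-hand side less left-hand side.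

At M06-2X/def2-TZVP, -44.5 kcal/mol is computed as the reaction energy of the bromo member, -46.2 kcal/mol as that of the methyl member: a difference of 1.7 kcal/mol, and the methyl member lies lower.

For the reaction energy at ωB97M-V/def2-TZVP the calculation returns -47.1 kcal/mol for the bromo member and -48.3 kcal/mol for the methyl member: a difference of 1.2 kcal/mol, and the methyl member lies lower.

Run the methyl member's reaction forwards and the bromo member's backwards, on paper: the energy of that exchange is the methyl member's reaction energy less the bromo member's.

The bromo member's reaction energy shifts by -2.6 kcal/mol between M06-2X/def2-TZVP and ωB97M-V/def2-TZVP; the methyl member's shifts by -2.1 kcal/mol; the difference reads -1.7 kcal/mol at M06-2X/def2-TZVP and -1.2 kcal/mol at ωB97M-V/def2-TZVP and so changes by 0.5 kcal/mol.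

Within the class (3,579 counted pairs from 3,823 reactions), a reaction energy shifts by 2.6 kcal/mol in the median, a difference by 0.2 kcal/mol (sizes only); eight in ten differences change by 0.4 kcal/mol at most; a lower member can be named at M06-2X/def2-TZVP in 2,149 pairs: at ωB97M-V/def2-TZVP the same member is lower in 2,058, the other in none, and the call is too close in 91; this pair was itself counted.

In the case of one more pair from this class, no correction is applied: the difference at M06-2X/def2-TZVP is taken over at ωB97M-V/def2-TZVP, and eight times out of ten that misses by 0.4 kcal/mol or less; the lower member stays the lower in 2,058 of 2,149 pairs that can be ranked; the 0.2 kcal/mol of a difference compares with 2.6 kcal/mol for a reaction energy on its own: at least double; what is measured is the change of level, not the error of either level.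

Held against that rule, this pair's difference changes by 0.5 kcal/mol, outside the rule's 0.4 kcal/mol; the methyl member stays the lower member, at M06-2X/def2-TZVP and at ωB97M-V/def2-TZVP.

How often such an estimate holds was counted on some computed cases of the class; for further cases it may hold less often.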